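The bonds to be made and broken stand in the labelled reaction `C(N1C/C(c2c(cccc2)S1(=O)=O)=C\C([O-])=O)c1cc(ccc1)[N+:8]([O-:3])=O.[CH3:2][Br:9]>>c1ccc2S(N(Cc3cccc([N+:8](=O)[O:3][CH3:2])c3)C/C(c2c1)=C\C([O-])=O)(=O)=O.[Br-:9]`. O3-C2 forms, and C2-Br9 breaks. O3 is the oxygen with the negative formal charge on N8, in the nitro group of the substrate, and C2 is the methyl carbon of the bromomethane. The substrate also carries a carboxylate group, and none of its atoms bears a label. In the products O3 holds the methyl group, and Br9 stands alone as bromide.

As drawn, the step is a halide displacement at carbon by an anion.

How high is the saddle point between these two sides, and is there one number for it, or several? Throughout this text, gas-phase electronic energy is meant, counted from the separate molecules, if nothing else is said. Both energies and geometries rest on a neural network potential named OrbMol v2. This step faces a 31.4 kcal/mol barrier in electronic energy above the separate molecules. The path began from a single initial conformer.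

Is the size of the barrier the same in every kind of energy? The next kind to ask about is free energy. In the treatment of low modes after Grimme, the entropy of each vibration lies between that of a harmonic oscillator and that of a free rotor, closer to the rotor the softer the vibration, while zero-point energy and enthalpy stay harmonic. Free energy (298 K, 1 atm, Grimme's treatment of low modes) in place of electronic energy lifts the barrier from the separated molecules by 13.0 kcal/mol. The step then faces a 44.4 kcal/mol barrier in free energy above the separate molecules.

Where does the count begin? The two reactants can also be taken as a pair in contact, and that gives a second zero. The electronic barrier is 6.5 kcal/mol higher from the complex of the two partners than from the separate molecules. The same saddle point then stands at a 37.9 kcal/mol barrier in electronic energy above the partners' complex. Beside it stands a 39.6 kcal/mol barrier in free energy above the complex of the two partners. The potential approximates ωB97M-V in def2-TZVPD.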